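`C[C:7](=[CH:6][CH-:3][N+:10](c1ccc(Cl)cc1)=[CH2:4])[CH3:8]`

Two methyl groups sit on C7 and a methylene group sits on N10 in the labelled reaction `C[C:7](=[CH:6][CH-:3][N+:10](c1ccc(Cl)cc1)=[CH2:4])[CH3:8]>>C[C:7](/[CH:6]=[CH:3]\[N:10](c1ccc(Cl)cc1)[CH3:4])=[CH2:8]`. As drawn, from left to right, this step is a [1,6] shift of hydrogen from a methyl group, cis to the dipole on the far carbon of the vinyl group, to the methylene end of a vinyl azomethine ylide, giving an N-methyl-1-aminodiene. In the reactant `[CH2:4]=[N+:10]([CH-:3][CH:6]=[C:7](C)[CH3:8])c1ccc(Cl)cc1`, the atoms C8, C7, C6, C3, N10 and C4 form an open chain of six. N10 bears the formal positive charge, a para-chlorophenyl group and a double bond to C4. C3 bears the formal negative charge and one hydrogen, and it is joined to C6. C6 has a double bond to C7. H8 is one of the three hydrogens on C8. The H8-C8 bond breaks and the H8-C4 bond forms. C8-C7 rises to a double bond, C7-C6 drops to a single bond, C6-C3 rises to a double bond and N10-C4 drops to a single bond. The product `[CH2:8]=[C:7](C)/[CH:6]=[CH:3]\[N:10]([CH3:4])c1ccc(Cl)cc1` is neutral: C4 is now a methyl group on N10, C8 is a methylene end on C7, and C7 and N10 stand cis across the new C6-C3 double bond. In the steps of this class one molecule passes through the saddle point; either barrier is a height above the reactant at its lowest located minimum; energies, harmonic frequencies and geometries are from B3LYP-D3(BJ)/def2-SVP, gas phase. No vibration is ever at rest; what all of them keep at absolute zero is the zero-point energy, and its change enters the barrier. This step's barrier: 4.2 kcal/mol in electronic energy, 2.8 kcal/mol with zero-point energy; the correction is -1.4 kcal/mol. Among 127 steps of this class the correction runs from -2.1 kcal/mol to -1.2 kcal/mol in four cases of five, with -1.6 kcal/mol as its median; the step told here lies inside that range. Once 1.6 kcal/mol was taken off, the electronic barrier came within the margin, 0.5 kcal/mol, of the barrier with zero-point energy in at least four of five counted steps; estimate a further step likewise. For this step the median correction gives 2.6 kcal/mol, the computed barrier 2.8 kcal/mol: a gap of 0.2 kcal/mol, inside the margin.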